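`C[CH2:3][OH:7].C1COC(C[CH:6]=[O:4])O1>>C[CH:3]=[O:7].C1COC(C[CH2:6][OH:4])O1`

`C[CH2:3][OH:7].CC(C)(C)OC[CH:6]=[O:4]>>C[CH:3]=[O:7].CC(C)(C)OC[CH2:6][OH:4]`

Read from left to right, both reactions drawn here are of one class: each is an uncatalysed transfer of two hydrogens from an alcohol to a carbonyl group.

Same in both: the alcohol is ethanol, whose C3 carries H3 and the O7-H7 group, and the other partner is an aldehyde with C6 double-bonded to O4. The labels and the bond changes are shared by both members. H3-C6 and H7-O4 form; H3-C3 and O7-H7 break. C3-O7 rises to a double bond and C6-O4 drops to a single bond. Ethanol becomes acetaldehyde in both.

Now the group that changes. C6 is joined to a methylene carbon, and that methylene carbon carries the group, next to C6 and on no atom that gains or loses a bond. In the 1,3-dioxolan-2-yl member, the group is a five-membered ring of three carbons and two oxygens, attached through the ring carbon between the two oxygens. In the tert-butoxy member, an oxygen is attached to the methylene carbon, and this oxygen bears a carbon with three methyl groups. The aldehyde of each member becomes a primary alcohol with its group still in place, C6 now holding the former H3 and O4 holding the former H7.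

All barriers here are electronic energies from one level, B3LYP-D3(BJ)/def2-SVP; a gap is called only where it is larger than 1.0 kcal/mol; for either member a barrier is the height above the separated molecules; the geometries come from the gas phase for both media.

The 1,3-dioxolan-2-yl member's barrier stands at 17.1 kcal/mol and the tert-butoxy member's at 16.5 kcal/mol in the gas phase; with 0.6 kcal/mol between the two, the barriers are too close to call.

The barriers in a conductor-like polarizable continuum model of acetonitrile are 19.9 kcal/mol for the 1,3-dioxolan-2-yl member and 18.8 kcal/mol for the tert-butoxy member: the tert-butoxy member has the lower barrier, by 1.1 kcal/mol.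

From the gas phase to the conductor-like model of acetonitrile the 1,3-dioxolan-2-yl member's barrier moves by +2.8 kcal/mol and the tert-butoxy member's by +2.3 kcal/mol; taken as the tert-butoxy member's barrier less the 1,3-dioxolan-2-yl member's, the gap is -0.6 kcal/mol in the gas phase and -1.1 kcal/mol in the conductor-like model of acetonitrile, a move of 0.5 kcal/mol.

Over 250 counted pairs, made of 226 reactions of this class, a gap moves by 0.4 kcal/mol in the median where a barrier moves by 2.4 kcal/mol (sizes alone), and by 0.9 kcal/mol or less in eight pairs of ten; among the 136 pairs with a called gap in the gas phase the order is the same in the conductor-like model of acetonitrile for 111, the other way round for none and too close to call for 25; the count takes in this pair too.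

When a further pair of the class is taken up, the gap in the gas phase stands for the gap in the conductor-like model of acetonitrile, give or take 0.9 kcal/mol in eight cases of ten; against a gap's 0.4 kcal/mol, a barrier's own median move is 2.4 kcal/mol: twice as much or more; none of these numbers says how accurate the continuum model is.

Worked on this pair: a move of 0.5 kcal/mol, within the allowance of 0.9 kcal/mol; in the gas phase the two are too close to call; in the conductor-like model of acetonitrile the tert-butoxy member has the lower barrier.

How often such an estimate holds was counted on some computed cases of the class; for further cases it may hold less often.

B3LYP-D3(BJ)/def2-SVP puts the gas-phase barriers too low: on the same geometries ωB97M-V/def2-TZVP gives 26.4 kcal/mol for the 1,3-dioxolan-2-yl member and 25.3 kcal/mol for the tert-butoxy member.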